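`CC(=O)[C:8](C)=[N+:9]=[N-:4].CN(C)C(=O)[C:6]#[N:3]`

The ring in which the bonds change holds five reacting atoms at the saddle point, C8, N9, N4, N3 and C6, and all five carry their labels in the reaction as drawn: `CC(=O)[C:8](C)=[N+:9]=[N-:4].CN(C)C(=O)[C:6]#[N:3]>>CC(=O)[C@:8]1(C)[N:9]=[N:4][N:3]=[C:6]1C(=O)N(C)C`. The step drawn here, read from left to right, is a 1,3-dipolar cycloaddition of a diazo compound to a nitrile.

Three of these atoms belong to the diazo compound `CC(=O)[C:8](C)=[N+:9]=[N-:4]`. They form a chain in which C8 is double-bonded to N9 and N9 is double-bonded to N4, with a positive formal charge on N9 and a negative formal charge on the terminal atom N4. C8 bears a methyl group and an acetyl group, and it carries no hydrogen. The other two reacting atoms belong to the nitrile `CN(C)C(=O)[C:6]#[N:3]`, where C6 and N3 share a triple bond. C6 also bears the carbonyl carbon of a dimethylamide group, and N3 is the terminal atom of the molecule. The acetyl group, the dimethylamide group and the methyl group on C8 lie outside the ring of reacting atoms, and their bonds stay as drawn.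

Two bonds form in this step. C8-C6 joins carbon to carbon, and N4-N3 joins nitrogen to nitrogen. In the same step, C8-N9 drops to a single bond and C6-N3 drops to a double bond. The drawn structures show a double bond between N9 and N4 on both sides of the arrow.

The product `CC(=O)[C@:8]1(C)[N:9]=[N:4][N:3]=[C:6]1C(=O)N(C)C` is an uncharged five-membered ring of two carbons and three nitrogens, closed by the new bonds C8-C6 and N4-N3. C8 is now a stereocentre, drawn with one configuration, that bears the methyl group, the acetyl group, N9 and C6. C6 keeps the dimethylamide group and is double-bonded to N3.

Both barriers count from the separated molecules, at B3LYP-D3(BJ)/def2-SVP in the gas phase, with geometries and harmonic frequencies of that level; in this class two molecules meet at the saddle point. Vibrations keep half a quantum each even at absolute zero: the zero-point energy; its change on the way to the saddle point goes into the barrier. The barrier goes from 14.7 kcal/mol in electronic energy to 15.7 kcal/mol with zero-point energy: by +1.0 kcal/mol. Four in five of 47 counted reactions of the class show a correction from +0.9 kcal/mol to +1.8 kcal/mol, median +1.4 kcal/mol. Adding 1.4 kcal/mol to the electronic barrier of each of these reactions gave the one with zero-point energy to within 0.5 kcal/mol in at least four cases in five: the margin to keep. For this reaction the sum is 16.1 kcal/mol, the computed barrier 15.7 kcal/mol: a gap of 0.4 kcal/mol, inside the margin.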